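What has to be made and broken in `O=[C:8]1[CH2:9][C:5](c2ccco2)=[CH:6][C@H:3](c2ccccc2)[O:7]1>>O=[C:8]=[O:7].c1ccc(/[CH:3]=[CH:6]\[C:5](c2ccco2)=[CH2:9])cc1`: C9-C8 and C3-O7 break. Nothing forms between atoms that are unbonded in the reactant, and what gets made is bond order: C9-C5 rises to a double bond, C6-C3 rises to a double bond, O7-C8 rises to a double bond, and C5-C6 drops to a single bond.

Note to self, walk round the reactant `O=[C:8]1[CH2:9][C:5](c2ccco2)=[CH:6][C@H:3](c2ccccc2)[O:7]1`, a six-membered cyclic ester. Start at the carbonyl carbon C8, then the methylene C9, then C5 with the furan ring on it, then C6, which has one hydrogen and is double-bonded to C5, then C3 with the phenyl group and one hydrogen, then the ring oxygen O7, which is joined back to C8. C9 and C3 flank the ring double bond, one on each side: C9 is attached to C5 and C3 to C6. Each of these two carbons holds one bond to the ester group, and those are exactly the two bonds that break. The ester unit leaves as `O=C=O`, and the chain C9, C5, C6, C3 stays behind as the diene `C=C(/C=C\c1ccccc1)c1ccco1`.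

The valences balance: C9, C3, C8 and O7 each give up a single bond and each end in a double bond. In the diene the furan ring sits on C5, next to the methylene end C9, and the phenyl group sits on C3 at the other end of the chain. C3 is a stereocentre in the reactant and an alkene carbon in the diene, and the double bond between C6 and C3 is drawn cis. The furan and phenyl rings carry none of the changing bonds. Everything is neutral, with one molecule going in and two coming out.

How high is the saddle point for all this? No structure was relaxed in a solvent: each number there rests on single points at the gas-phase geometries and is set against the gas phase; energies are electronic, at B3LYP-D3(BJ)/def2-SVP, the barrier counted from the minimum at the reactant end of the path; 0.5 kcal/mol or less counts as about the same. The calculation finds a barrier of 34.6 kcal/mol in the gas phase for this fragmentation. In acetonitrile the conductor-like model lowers the barrier by 4.8 kcal/mol and SMD lowers it by 3.3 kcal/mol. In toluene the conductor-like model lowers the barrier by 2.4 kcal/mol and SMD lowers it by 1.4 kcal/mol. Of the two solvents in the conductor-like model, acetonitrile gives the lower barrier, by 2.4 kcal/mol. Charges are IAO charges. The labelled atoms are C3, C5, C6, C8, C9 and O7, the ring atoms of the drawn reactant: C9-C8 and C3-O7 break there, C9-C5, C6-C3 and O7-C8 rise to double bonds, and C5-C6 drops to a single bond. The labelled atoms bear 0.18 e more charge, whatever its sign, at the transition state than at the reactant end of the path. In every 100 steps computed alike whose labelled atoms bear over 0.10 e more charge, signs aside, at the transition state, acetonitrile in the conductor-like model lowers the barrier in 64, raises it in 16 and leaves it about the same in 20: this step belongs to the 64 with the lower barrier; in SMD acetonitrile lowers this step's barrier. With the geometries unchanged, a better level, ωB97M-V/def2-TZVP, gives this step a gas-phase barrier of 43.0 kcal/mol.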